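On seeing `CC1([C@@H](C[C@]2(C(=O)[C@@]1(C(C(=C2O)C(=O)C)=O)C[CH:8]=[CH2:3])CC=C)CC=C(C)C)C.[N+:5](#[C:9]C1CCCCC1)[O-:7]>>O=C1[C@@]2(C(=O)C(C(C)=O)=C([C@@]1(CC=C)C[C@@H](CC=C(C)C)C2(C)C)O)C[C@H:8]1[O:7][N:5]=[C:9](C2CCCCC2)[CH2:3]1`, the forecaster reasoned that C3-C9 and C8-O7 would form in one step and to unequal extents. The forecaster had the structures, the bonds that change, the method and what was asked, and no number. It reasoned that carbon-carbon bond formation would run ahead, because the carbon end of the nitrile oxide would reach the unsubstituted terminal carbon C3 with good orbital overlap. The forecaster judged that O7 would stay farther from C8, because the chain on C8 would keep the oxygen end out. C3-C9 should therefore be the shorter of the two forming bonds at the transition state.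

For the barrier, the forecaster thought of nitrile oxides as reactive partners. The alkyl group on the alkene was expected to help a little, and the cyclohexyl group was expected to have little net effect. The forecaster argued that the large substrate would make dispersion and electrostatic contact with the incoming nitrile oxide through its carbonyl groups and alkyl surface. That contact should bring the transition state down. The nearby quaternary carbon was expected to offset a small part of this gain. The forecaster concluded that the barrier would be lower than in a small model system.

The substrate carries two allyl arms and a chain with a trisubstituted alkene; as drawn, the arm that holds C8 and C3 is the one that reacts. In the product C3 is bonded to C9 and C8 to O7, C8-C3 becomes single, and C9-N5 drops from triple to double.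

Read left to right, the step is a cycloaddition of a nitrile oxide to a terminal alkene.

Both energies and geometries were taken from OrbMol v2 (a neural network potential). The potential mimics ωB97M-V with def2-TZVPD. Geometries and energies both include a correction from a small network taught on like steps at the potential's target DFT level.

The zero is the isolated molecules, in gas-phase electronic energy.

The calculation arrives at a 12.2 kcal/mol barrier. The blind guess of 10.0 kcal/mol for the barrier ended up 2.2 kcal/mol too low. For the overall step there is a reaction energy of -47.3 kcal/mol between the isolated, relaxed molecules of the two sides. The path began from one starting conformer.

The geometry of the saddle point comes next. GFN2-xTB yielded charges and Wiberg bond orders. The substrate has given up electron density at the transition state, and the cyclohexyl nitrile oxide has taken up electron density at the transition state. Among the bonds of the two reactants, the optimised structure shows a bond order of 1.66 for C8-C3 at the saddle point, a bond order of 2.10 for C9-N5 and a bond order of 1.34 for N5-O7. The two forming bonds carry a bond order of 0.29 for C3-C9 and a bond order of 0.20 for C8-O7.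

The new bonds of the product appear with C3-C9 of length 1.51 Å at the path's end and C8-O7 measuring 1.45 Å at the end of the path. The saddle point, on the carbon side, shows C3-C9 at 2.13 Å in the transition structure. The guess of 2.25 Å for C3-C9 turned out 0.12 Å too long. On the oxygen side the same structure has a C8-O7 length of 2.30 Å at the transition state. The guess of 2.40 Å for C8-O7 lay 0.10 Å too long.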